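How far along its path does the saddle point of this step lie, and does this step go with the others of its class?

Let us begin with the groups on the reacting atoms, which can be read straight off the drawing: `CCOC(=O)c1ccc(-[c:2]2[n:7][n:3][n:8](C)[n:4]2)o1>>CCOC(=O)c1ccc([C:2]#[N+:4][N-:8]C)o1.[N:7]#[N:3]`. On the left, C2 carries a furan ring, joined through a furan carbon next to the ring oxygen. That oxygen stands between this carbon and the furan carbon that carries the ethyl ester group, so the ester sits on the furan and on no reacting atom. N8 carries a methyl group. N3, N4 and N7 carry no group at all.

The step drawn here, read from left to right, is a loss of dinitrogen from a 2,5-disubstituted tetrazole to a nitrile imine.

Now take the ring apart slowly. The tetrazole of the reactant is a five-membered ring of one carbon and four nitrogens. Walk around it from the carbon: C2 is bonded to N7, N7 to N3, N3 to N8, N8 to N4, and N4 back to C2. Two of these ring bonds break: C2-N7 and N8-N3. Those two cuts split the ring into two pieces. One piece holds N7 and N3, which leave as dinitrogen, drawn with a triple bond between them. The other piece holds C2, N4 and N8, now an open chain that runs from the furan through C2 and N4 to N8 and its methyl group.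

Look closely at that chain in the product. C2 and N4 are drawn with a triple bond. N4 bears a formal positive charge and N8 a formal negative charge, and the two atoms stay joined. The charges cancel, so the product is neutral overall, as the reactant is.

No bond is drawn between two atoms that were apart in the reactant. All five ring atoms keep at least one of their old neighbours, and each bond that does not break is one that the ring already had. The furan, the ethyl ester group and the methyl group are drawn alike on both sides. One molecule goes in, and two come out.

Counted from the minimum at the reactant end of the path, the energies are electronic, at B3LYP-D3(BJ)/def2-SVP in the gas phase; how far a bond has come is measured by the share made of its change in Wiberg bond order from end to end of the path.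

43.8 kcal/mol is the barrier, +22.1 kcal/mol the reaction energy.

At the saddle point C2-N7 measures 1.81 Å (bond order 0.52) and N8-N3 measures 2.14 Å (bond order 0.34).

68%: so far, on the mean, the two breaking bonds have come at the saddle point; over 278 steps of the class, computed alike, the median is 68%, and the middle eight tenths run from 67% to 71%: this step lies at that median.

Cut in two at their median reaction energy, +19.6 kcal/mol, these steps stand so: the less uphill half has its saddle points at a median of 68%, the other half at 68%: within a point of each other: in this class the two halves do not part; this step is of the more uphill half.

Three classes computed alike, in the order of their median reaction energies, each with that median and with the median of how far the bonds have come at its saddle points: 58 steps of the kind a 1,3-dipolar cycloaddition of an azomethine imine to an alkyne: -58.4 kcal/mol, 24%; 138 steps of the kind a transfer of two hydrogens from formic acid to a carbonyl group, drawn as one step: -16.9 kcal/mol, 42%; this step's own class, 278 steps: +19.6 kcal/mol, 68%.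

Eight of ten or more of the steps of this step's class keep within 3 points of its median; allow for as much on a next step of the class.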